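A: The forecaster could see the structures and the bonds that change, and no number from the calculation. Here is the reaction it looked at: `c1cc([C@H]2C[C@@H](C[N:5]2CCC[CH2:4][Br:3])SC2[C@H](C)[C@H]3N(C=2C(=O)O)C(=O)[C@@H]3[C@H](O)C)ccc1CN=C(N)N>>C[C@@H]1[C@H]2N(C(=O)[C@@H]2[C@@H](C)O)C(C(=O)O)=C1S[C@@H]1C[N+:5]2(CCC[CH2:4]2)[C@H](C1)c1ccc(cc1)CN=C(N)N.[Br-:3]`

B: What do the labels pick out?

A: N5 is the ring nitrogen of the reactant. A four-carbon chain on N5 carries Br3 on its terminal carbon, C4. In the product N5-C4 is a new bond, C4-Br3 is lost, N5 bears a positive charge, and bromide is a separate ion. The drawing shows a displacement of bromide by an amine of the same chain, which closes a ring.

B: What did the forecaster reason about the barrier?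

A: The forecaster reasoned that a neutral molecule would separate into a cation and a bromide ion, with no stabilisation for the developing charges. It judged this the main reason for the height of the barrier. It thought the four-carbon tether would hold N5 close to C4. It expected bromide to be a good leaving group and the amine a fairly strong nucleophile. Against that, it expected the closing ring to prevent a linear arrangement of N5, C4 and the bromine.

B: And the two lengths?

A: The forecaster reasoned that the ion pair would gain electrostatic stabilisation only once well developed, so the transition state should be late. It expected the carbon-bromine bond to be stretched strongly. It expected the forming N5-C4 bond to be fairly short, and it thought ring closure would keep that bond from getting much shorter.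

B: What stands behind the calculated numbers?

A: Both geometries and energies stem from a neural network potential named OrbMol v2. Gas-phase free energy (low modes treated after Grimme, at 298 K and 1 atm) is meant, measured from the minimum at the start of the path, where nothing else is named.

B: How high is the step?

A: The calculation gives a 27.1 kcal/mol barrier. The blind forecast of 23.0 kcal/mol for the barrier lay 4.1 kcal/mol too low. The path began from one starting conformer.

B: And the balance of the step?

A: It comes out as a reaction energy of 0.6 kcal/mol between the path's two minima, the products staying together as an ion pair.

B: How far have the two bonds changed at the transition state?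

A: Wiberg bond orders stem from GFN2-xTB. The computation finds a C4-Br3 bond order of 0.53 at the saddle point, beside an N5-C4 bond order of 0.34.

B: In lengths?

A: For the bond to bromine, the optimised structures give C4-Br3 of length 1.95 Å at the path's start, and then a C4-Br3 distance of 2.54 Å in the transition state. The guess of 2.58 Å for C4-Br3 came out 0.04 Å too long.

B: And N5-C4?

A: This bond comes out with N5-C4 of length 1.52 Å at the product end, beside N5-C4 measuring 2.04 Å in the transition state. The guess of 2.10 Å for N5-C4 came out 0.06 Å too long. The potential stands in for ωB97M-V in def2-TZVPD. The reaction energy is uphill only because nothing solvates the ions in the gas phase: in a polar solvent such a ring closure runs downhill, to the ammonium salt.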